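Which bonds have to be made and which broken in `C/[CH:3]=[CH:4]/[CH:7]=[CH:8]/CO.CCOC(=O)[C:6]#[CH:5]>>CCOC(=O)[C:6]1=[CH:5][C@H:8](CO)[CH:7]=[CH:4][C@@H:3]1C`? Two bonds form, C3-C6 and C8-C5, and no bond breaks outright. C3-C4 and C7-C8 drop to single bonds, and C4-C7 rises to a double bond. C6-C5 stands as a triple bond on the left and as a double bond on the right. C6 carries the ester group, C3 the methyl group and C8 the hydroxymethyl group. The ring of the product holds six carbon atoms. The step drawn here, read from left to right, is a Diels-Alder reaction with an alkyne as the dienophile. Turning an acyl group about its bond to the alkyne carbon can give more than one saddle point, and only one of them is given here, so its barrier is not shown to be the lowest; in a check of twelve reactions of ester and ketone alkynes (b3lyp-d3bj with def2-svp, three starts each, one group turned) two or three were found, the next about as high as the lowest on ten.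

A sceptic asks next where the structures come from. The saddle point and the minima on both sides were optimised at B3LYP-D3(BJ)/def2-SVP, and at that saddle point the reacting atoms form a ring of six atoms. Every other level in this account is a single point on those geometries. Two questions stay open. How high is the barrier at each level? And how far apart do the levels place it?

Here the level is B3LYP-D3(BJ)/def2-SVP in the gas phase, energies are told in electronic energy and a barrier is measured from the separated molecules, save where something else is named. What does the geometry's own level say of the climb? It gives a barrier that comes to 12.0 kcal/mol above the separated molecules, in electronic energy at B3LYP-D3(BJ)/def2-SVP in the gas phase. One level yields one number, and a careful reader asks for the same saddle point at another. What does M06-2X/6-311+G(d,p) make of it? That single point carries a barrier that comes to 17.3 kcal/mol above the separated molecules, in electronic energy at M06-2X/6-311+G(d,p)//B3LYP-D3(BJ)/def2-SVP in the gas phase. And PBE0-D3(BJ)/def2-SVP? The calculation brings a barrier that comes to 10.5 kcal/mol above the separated molecules, in electronic energy at PBE0-D3(BJ)/def2-SVP//B3LYP-D3(BJ)/def2-SVP in the gas phase. And ωB97X-D/def2-SVP? Here the saddle point stands at a barrier that comes to 16.7 kcal/mol above the separated molecules, in electronic energy at ωB97X-D/def2-SVP//B3LYP-D3(BJ)/def2-SVP in the gas phase.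

The two ends of the step need the same scrutiny, so what lies between the two sides? The geometry's own level has a -71.5 kcal/mol reaction energy between the separate, relaxed molecules of the two sides, in electronic energy at B3LYP-D3(BJ)/def2-SVP in the gas phase. The single points begin with a -69.0 kcal/mol reaction energy between the separate, relaxed molecules of the two sides, in electronic energy at M06-2X/6-311+G(d,p)//B3LYP-D3(BJ)/def2-SVP in the gas phase. Next comes a -81.1 kcal/mol reaction energy between the separate, relaxed molecules of the two sides, in electronic energy at PBE0-D3(BJ)/def2-SVP//B3LYP-D3(BJ)/def2-SVP in the gas phase. The remaining single point has a -77.3 kcal/mol reaction energy between the separate, relaxed molecules of the two sides, in electronic energy at ωB97X-D/def2-SVP//B3LYP-D3(BJ)/def2-SVP in the gas phase.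

That leaves the second question, the distance of each barrier from the one at the geometry's own level. With B3LYP-D3(BJ)/def2-SVP as the reference, M06-2X/6-311+G(d,p)//B3LYP-D3(BJ)/def2-SVP gives a barrier, counted from the separated molecules, that is 5.3 kcal/mol higher, in electronic energy in the gas phase. For the next single point, with B3LYP-D3(BJ)/def2-SVP as the reference, PBE0-D3(BJ)/def2-SVP//B3LYP-D3(BJ)/def2-SVP gives a barrier, counted from the separated molecules, that is 1.5 kcal/mol lower, in electronic energy in the gas phase. And for the remaining one, with B3LYP-D3(BJ)/def2-SVP as the reference, ωB97X-D/def2-SVP//B3LYP-D3(BJ)/def2-SVP gives a barrier, counted from the separated molecules, that is 4.7 kcal/mol higher, in electronic energy in the gas phase.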